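The forecaster thought of polarity at once on seeing the two structures. Here is the step as drawn: `Cl[C:7]1=[CH:9]C[CH:8]=[CH:2]1.N#Cc1cccc([CH:6]=[O:3])c1>>N#Cc1cccc([C@H:6]2[C@H:8]3C[C@H:9]([C:7](Cl)=[CH:2]3)[O:3]2)c1`. The step drawn here, read from left to right, is a hetero-Diels-Alder reaction of a diene with a heterodienophile. Partner A is `Cl[C:7]1=[CH:9]C[CH:8]=[CH:2]1`, which bears C2, C7, C8 and C9, and partner B is `N#Cc1cccc([CH:6]=[O:3])c1`, which bears O3 and C6.

Reading the drawing first. Partner A is a five-membered carbon ring with a chlorine on C7. The atoms C9, C7, C2 and C8 make up its diene, C9 and C8 are the two diene ends, and a methylene links them across the ring. In partner B, C6 carries a hydrogen and the aryl ring, and O3 has only C6 as its neighbour. The cyano group stays on that aryl ring throughout, and both partners are neutral as drawn. Two bonds form: C8-C6 and C9-O3. In the drawn product, C2-C7 rises to a double bond, C8-C2 and C7-C9 each drop to a single bond, and C6-O3 drops to a single bond too. The result is a bridged bicycle with the chlorine still on C7.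

The forecaster reasoned that the aldehyde carbon would be the electrophilic end of partner B, and that the cyano group would sharpen it. It thought, probably mistakenly, that C8 would be the more nucleophilic diene end, which in such a diene is usually the end next to the chlorine-bearing carbon, here C9. The forecaster expected C8-C6 to lead. It reasoned that the chlorine on C7 would pull density from C9, probably also a mistake, as the chlorine withdraws mainly from its own carbon and gives π density to C9. On the forecaster's premise, the oxygen end should then lag, leaving C9-O3 the longer of the two contacts. For the climb, the forecaster judged that an aldehyde would be a poor dienophile. The chlorine should also weaken the donor power of the diene, and the cyano group should only partly make up for that. The forecaster expected the missing acid catalysis to push the barrier up as well. It concluded that the transition state would be central overall.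

Now the calculation, starting with the geometry of the saddle point. The path taken is exo, and the reacting atoms form a ring of six atoms at the transition state. The path has a single stage, and the saddle point carries a single imaginary frequency of 560i cm-1. The carbon-carbon contact comes in with C8-C6 measuring 2.03 Å at the transition state. The forecast of 2.02 Å for C8-C6 is 0.01 Å shorter than the calculated value and counts as a hit. On the oxygen side, the optimised structure has C9-O3 measuring 1.97 Å. The forecast of 2.32 Å for C9-O3 is 0.35 Å longer than the calculated value. The finished bicycle has C8-C6 measuring 1.58 Å at the product end of the path and C9-O3 measuring 1.45 Å.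

Next, how far the bonds have come. The charges are IAO charges and the bond orders are of Wiberg's kind, in the IAO basis, at B3LYP-D3(BJ)/def2-SVP. The saddle point has a C8-C6 bond order of 0.49 at the transition state and a C9-O3 bond order of 0.41. Around the ring, the same point carries a C2-C7 bond order of 1.46, a C8-C2 bond order of 1.32 and a C7-C9 bond order of 1.31. The old carbonyl stands at a C6-O3 bond order of 1.36. C8-C6 stands at 52% of its change in bond order, and C9-O3 stands at 44% of its change in bond order. The two forming bonds have made 48% of their change in bond order on average, with a synchronicity of 0.92 at the transition state. The blind forecast that the transition state would be central holds: this is a central transition state.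

On to the frontier orbitals and the electrons. The gap from the HOMO of partner A to the LUMO of partner B at B3LYP-D3(BJ)/def2-SVP, 3.7 eV, is smaller than the gap from the HOMO of partner B to the LUMO of partner A at B3LYP-D3(BJ)/def2-SVP, 6.7 eV. Partner A has given up 0.28 e of charge at the transition state, and partner B has taken up 0.28 e of charge at the transition state.

Energies last. Here the level is ωB97M-V/def2-TZVP//B3LYP-D3(BJ)/def2-SVP in the gas phase, energies are told in electronic energy and a barrier is measured from the separated molecules, save where something else is named. Between the two sides of the step the calculation has a reaction energy of -10.6 kcal/mol at ωB97M-V/def2-TZVP//B3LYP-D3(BJ)/def2-SVP in the gas phase, in electronic energy, between the separate, relaxed molecules of the two sides. Then the cost of bringing the partners into shape: the electronic distortion energy of partner A at B3LYP-D3(BJ)/def2-SVP in the gas phase, 25.3 kcal/mol, is larger than that of partner B, 15.2 kcal/mol. The 25.3 kcal/mol of electronic energy to distort partner A, the 15.2 kcal/mol of electronic energy to distort partner B and the electronic interaction energy of -22.3 kcal/mol between them add up to the barrier of 18.2 kcal/mol in electronic energy above the separated molecules at B3LYP-D3(BJ)/def2-SVP in the gas phase. Now the climb itself: the barrier in electronic energy above the separated molecules in the gas phase, always with the saddle point and the minima on both sides as optimised at B3LYP-D3(BJ)/def2-SVP, comes to 18.2 kcal/mol at B3LYP-D3(BJ)/def2-SVP, 17.1 kcal/mol at B3LYP-D3(BJ)/6-31G(d), 22.5 kcal/mol at ωB97X-D/6-311+G(d,p), 20.7 kcal/mol at ωB97X-D/def2-SVP and 21.5 kcal/mol at ωB97M-V/def2-TZVP. The blind forecast of 27.0 kcal/mol for the barrier in electronic energy above the separated molecules at ωB97M-V/def2-TZVP//B3LYP-D3(BJ)/def2-SVP in the gas phase lies 5.5 kcal/mol over the calculated value.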